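In `CC(=O)O/[CH:6]=[CH:2]/[C:1](C)=[CH2:4].N#C[C:7]#[CH:8]>>CC(=O)O[C@H:6]1[CH:2]=[C:1](C)[CH2:4][C:7](C#N)=[CH:8]1` you have two bonds to make, C4-C7 and C6-C8, and you pay for them out of three multiple bonds: C4-C1, C2-C6 and C7-C8. As drawn, from left to right, this step is a Diels-Alder reaction with an alkyne as the dienophile.

What does the diene look like? Its four-carbon chain runs C4, C1, C2, C6, with double bonds at C4-C1 and C2-C6 and a single bond at C1-C2. C4 is a methylene end carrying two hydrogens. C1 carries a methyl group. C2 carries one hydrogen. C6 carries one hydrogen and the oxygen of an acetate ester group, and that oxygen and C1 stand trans across C2-C6.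

And the partner? It is a terminal alkyne with the triple bond C7-C8. C8 carries one hydrogen, and C7 carries a cyano group.

Which end meets which? C4, the methylene end, bonds to C7, the carbon with the cyano group. C6, the carbon with the ester oxygen, bonds to C8, the carbon with the hydrogen. At the saddle point the reacting atoms form a ring of six atoms: C4, C1, C2, C6, C8 and C7.

What happens to the bonds already there? C1-C2 rises to a double bond, C4-C1 drops to a single bond, C2-C6 drops to a single bond, and C7-C8 drops to a double bond.

The product has a new six-membered carbon ring with its two double bonds at C1-C2 and C7-C8. C4 is now a methylene group joining C1 and C7, and C6 is a stereocentre bearing the ester oxygen and its hydrogen.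

Geometries from B3LYP-D3(BJ)/def2-SVP; on them electronic energies in the gas phase, barriers from the separated molecules. The barrier of this step: 21.6 kcal/mol at B3LYP/def2-SVP; 13.7 kcal/mol at B3LYP-D3(BJ)/def2-SVP; the move, -7.9 kcal/mol. Among the 78 steps of its class computed alike the median move is -8.5 kcal/mol; between -9.8 kcal/mol and -7.3 kcal/mol lie eight of ten: this step lies inside that span. A next step of this class computed alike: its barrier at B3LYP/def2-SVP plus the class's median, give or take 1.3 kcal/mol, is what to expect at B3LYP-D3(BJ)/def2-SVP: it held in eight of ten or more of these steps. Held against this step: the sum, 13.1 kcal/mol, lies 0.6 kcal/mol from the barrier at B3LYP-D3(BJ)/def2-SVP, 13.7 kcal/mol: inside the allowance.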